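The first thing to catch the eye in the reaction `C[CH2:8][CH:3](N)[NH:2][CH:9](C)[CH2:6]C>>C/[CH:8]=[CH:3]/N.[H]/[N:2]=[CH:9]/C.C[CH3:6]` is a closed array of six reacting atoms. H8 sits on C8, C8 is bound to C3, C3 to N2, N2 to C9, and C9 to C6. The products are `C/[CH:8]=[CH:3]/N`, `[H]/[N:2]=[CH:9]/C` and `C[CH3:6]`. To reach them, C6-H8 forms while C8-H8, C3-N2 and C9-C6 break. C3-C8 rises to a double bond, and so does C9-N2.

The forecaster pictured all of this as one cyclic motion. It reasoned that stretching three bonds at once would cost energy, and that the cyclic flow of electrons would repay that cost only in part. The amino group on C3 was thought to help a little through its lone pair. The methyl groups on C8 and C9 were thought to give slight help to the forming double bonds. The forecaster concluded that the barrier should stand well above that of a simple retro-ene step. For the geometry, the forecaster reasoned that H8 would travel between two carbon atoms of similar character. The transfer should then be nearly symmetric. The breaking C8-H8 bond should be somewhat stretched, and the forming C6-H8 bond should be a little longer still. The forecaster judged that bond breaking and bond making would advance to comparable degrees. It concluded that the transition state should lie at the middle of the path.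

In the calculation, the level is ωB97M-V/def2-TZVP//B3LYP-D3(BJ)/def2-SVP in the gas phase and the energies are given in electronic energy, unless something else is named; a barrier is counted from the minimum at the reactant end of the path. The saddle point on this path has a single imaginary frequency of 1035i cm-1, and the path has a single stage. Of the stretching of the four forming and breaking bonds in the imaginary mode, C6-H8 makes up 49%; of the stretching of the four forming and breaking bonds in the imaginary mode, C8-H8 makes up 48%. Of the stretching of the four forming and breaking bonds in the imaginary mode, C3-N2 makes up 1%; of the stretching of the four forming and breaking bonds in the imaginary mode, C9-C6 makes up 1%. The step as a whole comes with a reaction energy of 21.9 kcal/mol in electronic energy between the minima at the two ends of the path at ωB97M-V/def2-TZVP//B3LYP-D3(BJ)/def2-SVP in the gas phase.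

Next is the height of the saddle point above the starting structure. On the geometries optimised at B3LYP-D3(BJ)/def2-SVP, the saddle point's and those of the minima on both sides, the barrier in electronic energy above the minimum at the reactant end of the path in the gas phase comes to 85.2 kcal/mol at B3LYP-D3(BJ)/def2-SVP, 94.4 kcal/mol at M06-2X/def2-TZVP and 95.1 kcal/mol at ωB97M-V/def2-TZVP. The blind forecast of 57.0 kcal/mol for the barrier in electronic energy above the minimum at the reactant end of the path at ωB97M-V/def2-TZVP//B3LYP-D3(BJ)/def2-SVP in the gas phase lies 38.1 kcal/mol under the calculated value.

The geometry of the hydrogen transfer comes now. The new bond to H8 ends with a C6-H8 distance of 1.10 Å at the product end of the path, and the optimised saddle point has a C6-H8 distance of 1.55 Å at the transition state. The forecast of 1.45 Å for C6-H8 is 0.10 Å shorter than the calculated value and counts as a hit. On the departing side, the path starts from a C8-H8 distance of 1.10 Å at the reactant end of the path and reaches a C8-H8 distance of 1.29 Å at the transition state. The forecast of 1.35 Å for C8-H8 is 0.06 Å longer than the calculated value and counts as a hit. C8-H8 at the transition state, 1.29 Å, is shorter than C6-H8, 1.55 Å.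

The heavy-atom bonds C3-N2 and C9-C6 come next. The reactant end has a C3-N2 distance of 1.47 Å at the reactant end of the path and a C9-C6 distance of 1.55 Å. At the saddle point the same pair shows a C3-N2 distance of 2.08 Å at the transition state and a C9-C6 distance of 2.41 Å.

To say how far each bond has come, note that bond orders are Wiberg bond orders in the IAO basis and charges are IAO charges, at B3LYP-D3(BJ)/def2-SVP. The saddle point carries a bond order of 1.23 for C3-C8 at the transition state and a bond order of 1.60 for C9-N2. The atom that takes up H8 shows a charge of -0.24 e on C6 at the reactant end of the path beside a charge of -0.41 e on C6 at the transition state. H8 itself shows a charge of 0.11 e on H8 at the reactant end of the path beside a charge of 0.16 e on H8 at the transition state.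

The two bonds to H8 can be read as a pair: C6-H8 stands at 36% of its change in bond order and C8-H8 stands at 41% of its change in bond order. Along the path C8-H8 and C6-H8 change together, and C8-H8 and C6-H8 are about equally far along at the transition state. For the heavy-atom pair, C3-N2 stands at 63% of its change in bond order at the transition state and C9-C6 stands at 71% of its change in bond order. The four forming and breaking bonds have made 53% of their change in bond order on average. The blind forecast that the transition state would be central holds: this is a central transition state.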